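The ring of atoms in which the bonds change belongs to this step, `C[O:2][CH:8](O)[CH2:1][OH:5]>>C[O:2][CH2:1][CH:8](O)[OH:5]`, and at the saddle point it has four members. In this step two carbon-oxygen bonds form and two carbon-oxygen bonds break; the steps of its class, steps that start from one molecule, taken from two public data sets and computed anew, all share this pattern of bonds between the same elements. Of a structure only the changing bonds, and which of them have an atom in common, decide on membership; 9 non-hydrogen atoms is the largest member's size.

What is the reactant? It is a hemiacetal on a two-carbon chain. C8 is the hemiacetal carbon: it bears one hydrogen, an unlabelled hydroxyl group and O2, and O2 carries the methyl group. C1 is the methylene carbon bonded to C8, and it bears two hydrogens and the hydroxyl oxygen O5.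

Which atoms make up the ring at the saddle point? Taken in turn, they are C8, O2, C1 and O5.

Which bonds change among them? C8-O2 breaks and C1-O5 breaks. C8-O5 forms and C1-O2 forms, each joining a carbon to the oxygen that the other carbon bore in the reactant.

What is new in the product? O2 links the methyl group to C1, which makes C1 the methylene carbon of a methyl ether. O5 is a second hydroxyl oxygen on C8, and the product is a geminal diol.

Measured from the minimum at the reactant end of the path, the two barriers share one level, B3LYP-D3(BJ)/def2-SVP in the gas phase, which also gave geometries and harmonic frequencies; in this class one molecule passes through the saddle point. A barrier with zero-point energy is the electronic barrier plus the change in the energy that vibrations retain at absolute zero. The electronic barrier of this step, 87.8 kcal/mol, becomes 83.7 kcal/mol with zero-point energy: the correction amounts to -4.1 kcal/mol. Among 127 steps of this class the correction runs from -4.2 kcal/mol to -2.8 kcal/mol in four cases of five, with -3.4 kcal/mol as its median; the step told here lies inside that range. The rule to carry over: electronic barrier less 3.4 kcal/mol gives the barrier with zero-point energy, within 0.8 kcal/mol for at least four in five counted steps. Here: 87.8 kcal/mol less 3.4 kcal/mol leaves 84.4 kcal/mol, against 83.7 kcal/mol computed: 0.7 kcal/mol apart, inside the margin.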